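Start with the drawing in front of you: `O=[N+]([O-])c1cccc(-c2cnc[c:8]([N:2]=[N+:6]=[N-:1])[n:9]2)c1>>O=[N+]([O-])c1cccc(-c2cnc[c:8]3[n:2][n:6][n:1][n:9]23)c1`. What sits where? C8 carries the azide chain, which runs N2, N6, N1, with N1 at its free end. N9 is the ring nitrogen bonded to C8. On the other side of N9 sits a carbon that carries a phenyl ring, and that phenyl ring has a nitro group in the meta position. What has to happen? N9-N1 forms, and the chain closes back onto its own ring. The product carries a new five-membered ring fused to the old six-membered one.

As drawn, from left to right, this step is an azide-tetrazole ring closure.

What would you estimate from the structures alone? The forecaster reasoned that the azide chain had to bend to bring N9 into bonding range. It thought the six-membered ring would give up some delocalization on the way. The forecaster expected the ring nitrogens and the nitrophenyl group to drain density from N9. That should push the climb slightly upward. For the end of the path, the forecaster weighed the new ring against what the old ring and the open azide would give up. It expected the two forms to lie close in energy, with the closed form marginally favoured.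

So how high is the climb? Energies are given in electronic energy at ωB97M-V/def2-TZVP//B3LYP-D3(BJ)/def2-SVP in the gas phase and a barrier is counted from the reactant at its lowest located minimum, unless something else is named. For the saddle point, the calculation gives a 21.3 kcal/mol barrier at ωB97M-V/def2-TZVP//B3LYP-D3(BJ)/def2-SVP in the gas phase, in electronic energy, above the reactant at its lowest located minimum. The blind forecast of 22.0 kcal/mol for the barrier in electronic energy above the reactant at its lowest located minimum at ωB97M-V/def2-TZVP//B3LYP-D3(BJ)/def2-SVP in the gas phase proved 0.7 kcal/mol too high, which counts as a hit.

Does the number depend on the method? Keep the structures and change the method, and one set of structures, the saddle point and the minima on both sides as optimised at B3LYP-D3(BJ)/def2-SVP, gives a barrier in electronic energy above the reactant at its lowest located minimum in the gas phase of 22.1 kcal/mol at B3LYP-D3(BJ)/def2-SVP, 22.3 kcal/mol at PBE0-D3(BJ)/def2-SVP, 20.8 kcal/mol at PBE0-D3(BJ)/def2-TZVP, 23.8 kcal/mol at ωB97X-D/def2-SVP and 21.3 kcal/mol at ωB97M-V/def2-TZVP. Now take the shifts one at a time. From B3LYP-D3(BJ)/def2-SVP to PBE0-D3(BJ)/def2-SVP//B3LYP-D3(BJ)/def2-SVP the barrier, counted from the reactant at its lowest located minimum, moves by 0.2 kcal/mol: the two values count as about the same; both barriers are in electronic energy in the gas phase. Next, from B3LYP-D3(BJ)/def2-SVP to PBE0-D3(BJ)/def2-TZVP//B3LYP-D3(BJ)/def2-SVP the barrier, counted from the reactant at its lowest located minimum, falls by 1.3 kcal/mol; both barriers are in electronic energy in the gas phase. The third comparison runs the other way: from B3LYP-D3(BJ)/def2-SVP to ωB97X-D/def2-SVP//B3LYP-D3(BJ)/def2-SVP the barrier, counted from the reactant at its lowest located minimum, rises by 1.7 kcal/mol; both barriers are in electronic energy in the gas phase.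

What happens when you surround the molecule with a continuum? Begin with one medium. At B3LYP-D3(BJ)/def2-SVP, in electronic energy, a conductor-like polarizable continuum model of toluene in place of the gas phase moves the barrier, counted from the reactant at its lowest located minimum, by 0.5 kcal/mol: the two values count as about the same. Under the second model of that medium, at B3LYP-D3(BJ)/def2-SVP, in electronic energy, the SMD (solvation model based on density) continuum model of toluene in place of the gas phase lowers the barrier, counted from the reactant at its lowest located minimum, by 1.2 kcal/mol. Now change the medium. At B3LYP-D3(BJ)/def2-SVP, in electronic energy, a conductor-like polarizable continuum model of acetonitrile in place of the gas phase moves the barrier, counted from the reactant at its lowest located minimum, by 1.0 kcal/mol: the two values count as about the same. Under its second model, at B3LYP-D3(BJ)/def2-SVP, in electronic energy, the SMD (solvation model based on density) continuum model of acetonitrile in place of the gas phase lowers the barrier, counted from the reactant at its lowest located minimum, by 1.9 kcal/mol.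

Where does the step lead? The geometry's own level returns a 5.3 kcal/mol reaction energy at B3LYP-D3(BJ)/def2-SVP in the gas phase, in electronic energy, between the minima at the two ends of the path. The path ends with a -0.8 kcal/mol reaction energy at ωB97M-V/def2-TZVP//B3LYP-D3(BJ)/def2-SVP in the gas phase, in electronic energy, between the minima at the two ends of the path. The two species show a -0.8 kcal/mol reaction energy at ωB97M-V/def2-TZVP//B3LYP-D3(BJ)/def2-SVP in the gas phase, in electronic energy, between the reactant and the product, each at its lowest located minimum. The blind forecast of -1.0 kcal/mol for the reaction energy in electronic energy between the reactant and the product, each at its lowest located minimum at ωB97M-V/def2-TZVP//B3LYP-D3(BJ)/def2-SVP in the gas phase proved 0.2 kcal/mol too low, which counts as a hit.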